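Frontier orbitals come first, and for those I need the two molecules on the page: `COC(=O)[N:7]=[N+:1]=[N-:5].O=C1N(C2CC2)C(=O)[CH:8]=[CH:9]1>>COC(=O)[N:7]1[N:1]=[N:5][C@H:8]2C(=O)N(C3CC3)C(=O)[C@@H:9]12`. Partner A is `COC(=O)[N:7]=[N+:1]=[N-:5]`, which bears N1, N5 and N7, and partner B is `O=C1[CH:9]=[CH:8]C(=O)N1C1CC1`, which bears C8 and C9. For partner A I write down the HOMO of partner A at -8.1 eV at B3LYP-D3(BJ)/def2-SVP and the LUMO of partner A at -1.5 eV at B3LYP-D3(BJ)/def2-SVP. For partner B I write down the HOMO of partner B at -7.1 eV at B3LYP-D3(BJ)/def2-SVP and the LUMO of partner B at -2.8 eV at B3LYP-D3(BJ)/def2-SVP. Which pairing of filled and empty orbital lies closer? I compare the two gaps: the gap from the HOMO of partner B to the LUMO of partner A at B3LYP-D3(BJ)/def2-SVP, 5.6 eV, is larger than the gap from the HOMO of partner A to the LUMO of partner B at B3LYP-D3(BJ)/def2-SVP, 5.3 eV.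

Now I read the bonds. As drawn, from left to right, this step is a 1,3-dipolar cycloaddition of an azide to an alkene. Two bonds form, N7-C9 and N5-C8, and a ring of five atoms closes. C9-C8 drops to a single bond, and N7-N1 drops to a single bond. N7 carries a methoxycarbonyl group. C8 and C9 each carry a ring carbonyl, and the nitrogen of that ring carries the cyclopropyl group.

What does the saddle point look like? I find lengths of 2.05 Å for N7-C9 and 2.16 Å for N5-C8 at the transition state. The closed ring has an N7-C9 distance of 1.46 Å at the product end of the path and an N5-C8 distance of 1.49 Å. Has one new bond come further than the other? By bond order is meant the Wiberg bond order in the IAO basis, by charge the IAO charge, at B3LYP-D3(BJ)/def2-SVP. N7-C9 has made 39% of its change in bond order at the transition state, and N5-C8 has made 37% of its change in bond order. N7-C9 and N5-C8 are about equally far along at the transition state. I check the old bonds next and note N7-N1 with a bond order of 1.35 at the transition state and C9-C8 with a bond order of 1.45. This is an early transition state. Along the path the bonds change in one stage.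

Which partner gives electrons? I note a net charge of 0.01 e on partner A at the transition state and a net charge of -0.01 e on partner B at the transition state.

Now the energy. Energies are given in electronic energy at PBE0-D3(BJ)/def2-TZVP//B3LYP-D3(BJ)/def2-SVP in the gas phase and a barrier is counted from the complex of the two partners, unless something else is named. What does it cost to bend each partner into shape? In the calculation, the electronic distortion energy of partner A at B3LYP-D3(BJ)/def2-SVP in the gas phase, 24.2 kcal/mol, is larger than that of partner B, 7.9 kcal/mol. How high is the climb? The calculation gives a 22.0 kcal/mol barrier at PBE0-D3(BJ)/def2-TZVP//B3LYP-D3(BJ)/def2-SVP in the gas phase, in electronic energy, above the complex of the two partners. Where does the step end? I finish with a -21.0 kcal/mol reaction energy at PBE0-D3(BJ)/def2-TZVP//B3LYP-D3(BJ)/def2-SVP in the gas phase, in electronic energy, between the minima at the two ends of the path.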